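Question: for the addition of `[O-:7][N+:9]#[C:3]Br` to the allyl end of `[CH2:6]=[CH:2]COC(=O)C=C`, how does the computed barrier depend on the level of theory at which the energies are evaluated?

Answer: Two bonds form, C3-C6 and O7-C2. C3 is the carbon of `Br[C:3]#[N+:9][O-:7]` that carries the bromine, and O7 is the oxygen with the negative formal charge at the other end of the same three-atom unit. C2 and C6 are the two carbons of the allyl double bond in `C=CC(=O)OC[CH:2]=[CH2:6]`; C6 is the methylene end, and C2 is joined to the methylene group that leads to the ester oxygen. The acrylate double bond of the same molecule takes no part. In the drawn structures C3-N9 drops to a double bond and C6-C2 drops to a single bond. The product `C=CC(=O)OC[C@H:2]1[O:7][N:9]=[C:3](Br)[CH2:6]1` holds a ring made of C2, O7, N9, C3 and C6, with the bromine still on C3 and the ester side chain on C2. At the saddle point the reacting atoms form a ring of five atoms.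

The saddle point and the minima on both sides were optimised once, and the other levels are single points on those geometries. As for the convention, the level is B3LYP-D3(BJ)/def2-SVP in the gas phase and the energies are given in electronic energy, unless something else is named; a barrier is counted from the separated molecules.

What is open is this. What does each of the other levels do to the barrier, counted against the level of the geometries? How high is the barrier at each of them? What reaction energy does each level assign?

The shifts come before the barriers, with the two levels taken in the order of their basis sets. According to the calculation, going from B3LYP-D3(BJ)/def2-SVP to M06-2X/6-31G(d)//B3LYP-D3(BJ)/def2-SVP, in electronic energy in the gas phase, raises the barrier, counted from the separated molecules, by 3.5 kcal/mol. For the second of these levels, going from B3LYP-D3(BJ)/def2-SVP to M06-2X/def2-TZVP//B3LYP-D3(BJ)/def2-SVP, in electronic energy in the gas phase, raises the barrier, counted from the separated molecules, by 8.5 kcal/mol.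

Now the barriers themselves, in the same order of levels: the barrier in electronic energy above the separated molecules in the gas phase, always with the saddle point and the minima on both sides as optimised at B3LYP-D3(BJ)/def2-SVP, comes to 3.6 kcal/mol at B3LYP-D3(BJ)/def2-SVP, 7.1 kcal/mol at M06-2X/6-31G(d) and 12.0 kcal/mol at M06-2X/def2-TZVP.

The reaction energies are a separate matter, again level by level. The ring closure has a reaction energy in electronic energy between the separate, relaxed molecules of the two sides at B3LYP-D3(BJ)/def2-SVP in the gas phase that comes to -53.4 kcal/mol. The single points on the same set of structures give a reaction energy in electronic energy between the separate, relaxed molecules of the two sides at M06-2X/6-31G(d)//B3LYP-D3(BJ)/def2-SVP in the gas phase that comes to -65.3 kcal/mol. The remaining level yields a reaction energy in electronic energy between the separate, relaxed molecules of the two sides at M06-2X/def2-TZVP//B3LYP-D3(BJ)/def2-SVP in the gas phase that comes to -56.2 kcal/mol.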